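`[cH:1]1[cH:3][n:4][n:9][cH:7][n:10]1.[CH2:2]=[CH2:6]>>[CH:1]1=[N:10][C@@H:7]2[N:9]=[N:4][C@H:3]1[CH2:2][CH2:6]2`

`[cH:1]1[cH:3][n:4][n:9][cH:7][n:10]1.C=CC[CH:6]=[CH2:2]>>C=CC[C@@H:6]1[C@H:7]2[N:9]=[N:4][C@H:3]([CH:1]=[N:10]2)[CH2:2]1`

The two reactions drawn here belong to one class: read from left to right, each is a Diels-Alder reaction of an azine with an alkene or allene.

Both reactions share the same azine, a six-membered ring of three carbons and three nitrogens that runs C1, C3, N4, N9, C7, N10 and closes back on C1, with one hydrogen on each carbon. In the hydrogen member its partner is ethene, with two hydrogens on each of C2 and C6. In the allyl member the partner is a five-carbon chain with a double bond at each end, and the one between C2 and C6 is the one that reacts. In both, two bonds form and none breaks: C3-C2 and C7-C6 are the new bonds, joining opposite ring carbons of the azine to the two alkene carbons. C2-C6 drops to a single bond, as do C3-N4, N9-C7, C1-C3 and C7-N10, while N4-N9 and C1-N10 rise to double bonds. The one group that is changed stands on C6, a reacting atom: a hydrogen in the hydrogen member, an allyl group in the allyl member. C2 is a methylene end in both. Each product is a bicycle whose bridgehead carbons C3 and C7 are linked by three two-atom bridges: N4-N9, C1-N10 and C2-C6. The allyl group keeps its own double bond in the product.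

The two barriers have the same kind of zero: the separated molecules; gaps of 1.0 kcal/mol or less are left uncalled; both levels use one set of geometries, optimised at B3LYP-D3(BJ)/def2-SVP; the barriers are given in electronic energy, in the gas phase. The hydrogen member comes to a barrier of 21.9 kcal/mol at B3LYP/def2-SVP, the allyl member to one of 24.9 kcal/mol; the hydrogen member's is the lower by 3.0 kcal/mol. The hydrogen member's barrier stands at 14.9 kcal/mol and the allyl member's at 15.7 kcal/mol at B3LYP-D3(BJ)/def2-SVP: the two lie 0.8 kcal/mol apart, too close to call. Going from B3LYP/def2-SVP to B3LYP-D3(BJ)/def2-SVP, the barrier of the hydrogen member moves by -7.0 kcal/mol, that of the allyl member by -9.2 kcal/mol; taken as the allyl member's barrier less the hydrogen member's, the gap is +3.0 kcal/mol at B3LYP/def2-SVP and +0.8 kcal/mol at B3LYP-D3(BJ)/def2-SVP, a move of 2.2 kcal/mol. Among 319 counted pairs that 277 reactions of the class form, barriers move by 10.9 kcal/mol in the median, gaps by 0.9 kcal/mol, each taken without its sign; in eight of ten pairs the gap moves by 2.1 kcal/mol at most; taken over the 210 pairs whose gap is called at B3LYP/def2-SVP: the same order at B3LYP-D3(BJ)/def2-SVP in 143, the other order in 3, too close to call in 64; the class's count takes in this pair too. Should a further pair of this class come up, the gap at B3LYP-D3(BJ)/def2-SVP is usually found within 2.1 kcal/mol of the gap at B3LYP/def2-SVP; against a gap's 0.9 kcal/mol, a barrier's own median move is 10.9 kcal/mol: twice as much or more; what is counted is what the change of level does to a pair's gap, not the error of either level. The gap of this pair moves by 2.2 kcal/mol, which lies beyond the 2.1 kcal/mol that covers eight cases of ten; the pair's order, called at B3LYP/def2-SVP, comes too close to call at B3LYP-D3(BJ)/def2-SVP.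

How often such an estimate holds was counted on some computed cases of the class; for further cases it may hold less often.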